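On the reactant side stand two open-chain molecules: a conjugated diene carrying a cyano group at one end, and an aldehyde whose carbonyl carbon bears an isopropyl group. The whole change is `N#C/[CH:7]=[CH:9]/[CH:5]=[CH2:1].CC(C)[CH:2]=[O:6]>>CC(C)[C@@H:2]1[C@@H:7](C#N)[CH:9]=[CH:5][CH2:1][O:6]1`. As drawn, C7-C2 forms and C1-O6 forms, and the product is a six-membered ring holding one oxygen and one double bond. To name the pair, partner A is `[CH2:1]=[CH:5]/[CH:9]=[CH:7]/C#N`, which bears C1, C5, C7 and C9, and partner B is `CC(C)[CH:2]=[O:6]`, which bears C2 and O6. In the calculation, where the path begins, the two partners lie side by side in one complex.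

Reactant end of the path, transition state, product end: in that order, the Wiberg orders (IAO basis, at B3LYP-D3(BJ)/def2-SVP) of the bonds that change: C7-C2 0.00, 0.37, 0.95; C1-O6 0.01, 0.45, 0.97; C9-C5 1.11, 1.48, 1.92; C7-C9 1.76, 1.33, 0.99; C5-C1 1.88, 1.37, 1.02; C2-O6 1.90, 1.45, 0.96.

C1-O6 and C7-C2 make up 51% and 49% of the stretching of the two forming bonds in the transition state's imaginary mode (525i cm-1): about even shares.

The four-carbon chain of the diene and the carbonyl group of the aldehyde each have to be reshaped on the way to the exo ring of six reacting atoms, and the calculation prices this: to reach its shape at the transition state partner A needs 27.4 kcal/mol of electronic energy and partner B 11.0 kcal/mol at B3LYP-D3(BJ)/def2-SVP in the gas phase: the larger part of the distortion is partner A's. Against that cost of bending the chain and the carbonyl group the computed structure sets an electronic interaction energy of -17.1 kcal/mol between the two distorted partners at the transition state at B3LYP-D3(BJ)/def2-SVP in the gas phase.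

The IAO charges on the labelled atoms, at B3LYP-D3(BJ)/def2-SVP, in e, again at the reactant end of the path, the transition state and the product end: C7 -0.19, -0.24, -0.15; C9 -0.08, -0.07, -0.14; C5 -0.14, -0.21, -0.15; C1 -0.25, -0.10, -0.04; C2 0.28, 0.20, 0.11; O6 -0.40, -0.39, -0.39.

C1 is the methylene end of the diene, the carbon at the opposite end of the chain from the cyano group, and it is the atom that bonds to the carbonyl oxygen O6; on the way to the transition state C1 has become more positive by 0.15 e: the largest such shift among the labelled atoms. For the diene and the aldehyde each taken as a whole molecule, neither partner's net charge reaches 0.05 e at the transition state.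

The Wiberg orders of an atom's own changing bonds, summed at the reactant end of the path, then at the transition state, then at the product end: C1 (C1-O6 and C5-C1): 1.89, 1.82, 1.99, with a value at the transition state that is neither its lowest nor its highest by as much as 0.10.

For closing the ring from the cyano diene and the aldehyde the calculation gives a barrier of 26.4 kcal/mol in electronic energy above the separated molecules at ωB97M-V/def2-TZVP//B3LYP-D3(BJ)/def2-SVP in the gas phase.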